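The reactant `C=[C:5]1CC(=O)[C:4](O)([NH2:1])[CH2:6]1` is a five-membered carbocycle. C4 is a ring carbon that carries both a hydroxyl group and the amino nitrogen N1, and it stands next to the ring carbonyl carbon. On its other side C4 is bonded to the methylene carbon C6, and C6 is bonded to C5, the ring carbon that bears the exocyclic methylene group. In the product `C=[C:5](CC(=O)[C:4](O)=[CH2:6])[NH2:1]` the ring is gone. The amino group now stands on C5, and C4 keeps its hydroxyl group and is joined to C6 by a double bond, so that C6 has become a terminal methylene end. Read from the two drawings, the step consists of these changes: C5-N1 forms, C5-C6 breaks, C4-N1 breaks, and C4-C6 rises to a double bond. The four atoms N1, C4, C6 and C5 are linked in a closed sequence by these four bonds, and at the saddle point the reacting atoms form a ring of four atoms. The nitrogen thus passes from C4 to C5 across the methylene carbon while the carbocycle opens. How high is the barrier of such a step, and how does the product compare in energy with the ring? For what follows, energies are given in electronic energy at B3LYP-D3(BJ)/def2-SVP in the gas phase, unless something else is named, and a barrier is counted from the minimum at the reactant end of the path. At the geometry's own level the calculation finds an 86.1 kcal/mol barrier in electronic energy above the minimum at the reactant end of the path at B3LYP-D3(BJ)/def2-SVP in the gas phase. The open-chain product is reached with a reaction energy in electronic energy between the minima at the two ends of the path at B3LYP-D3(BJ)/def2-SVP in the gas phase that comes to 6.3 kcal/mol. What do other levels give as single points on the same optimised structures? Leaving out the dispersion term yields an 86.6 kcal/mol barrier in electronic energy above the minimum at the reactant end of the path at B3LYP/def2-SVP//B3LYP-D3(BJ)/def2-SVP in the gas phase. For this pair of levels, at B3LYP-D3(BJ)/def2-SVP, in electronic energy, the D3(BJ) dispersion term moves the barrier, counted from the minimum at the reactant end of the path, by 0.5 kcal/mol, which counts as about the same. The accompanying value for the ring opening is a reaction energy in electronic energy between the minima at the two ends of the path at B3LYP/def2-SVP//B3LYP-D3(BJ)/def2-SVP in the gas phase that comes to 5.1 kcal/mol. The remaining level has another functional and another basis set, and its single points show an 87.9 kcal/mol barrier in electronic energy above the minimum at the reactant end of the path at ωB97M-V/def2-TZVP//B3LYP-D3(BJ)/def2-SVP in the gas phase. For the ring opening it returns a reaction energy in electronic energy between the minima at the two ends of the path at ωB97M-V/def2-TZVP//B3LYP-D3(BJ)/def2-SVP in the gas phase that comes to 11.4 kcal/mol. Set against the geometry's own level, in electronic energy in the gas phase, the change from B3LYP-D3(BJ)/def2-SVP to ωB97M-V/def2-TZVP//B3LYP-D3(BJ)/def2-SVP raises the barrier, counted from the minimum at the reactant end of the path, by 1.8 kcal/mol.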